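Which groups sit on or next to the reacting atoms of `O=c1o[cH:3][c:9](C(F)(F)F)[cH:8][cH:5]1.CS[C:1]#[CH:6]>>CS[C:1]1=[CH:6][C@H:5]2C(=O)O[C@@H:3]1[C:9](C(F)(F)F)=[CH:8]2`?

The step drawn here, read from left to right, is a Diels-Alder reaction of a 2-pyrone with an alkyne.

The ring of `O=c1o[cH:3][c:9](C(F)(F)F)[cH:8][cH:5]1` has six atoms: the ring oxygen, the carbonyl carbon and the four carbons labelled C3, C9, C8 and C5. C3 carries one hydrogen and is bonded to the ring oxygen. C5 also carries one hydrogen and is bonded to the carbonyl carbon. The trifluoromethyl group stands on C9, next to C3, and C8, with one hydrogen, lies between C9 and C5.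

What does the alkyne bring? In `CS[C:1]#[CH:6]`, C1 bears a methylthio group, with the sulfur bonded directly to C1, and the terminal carbon C6 bears one hydrogen.

Which atoms of the two molecules become bonded? Two bonds form: C5-C6 and C3-C1. The carbon with the methylthio group joins C3, and the carbon with the hydrogen joins C5.

What changes among the bonds already present? C9-C3 drops to a single bond, C5-C8 drops to a single bond, and C8-C9 rises to a double bond. In the alkyne, C6-C1 drops from a triple to a double bond. No bond breaks, and the ring oxygen remains bonded to C3 and to the carbonyl carbon.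

What is new in `CS[C:1]1=[CH:6][C@@H:5]2[CH:8]=[C:9](C(F)(F)F)[C@H:3]1OC2=O`? It is a bicyclic lactone with C3 and C5 as bridgeheads, each bearing one hydrogen. Three bridges of two atoms join them: the former alkyne carbons, the pair C9 and C8, and the lactone link.

Barriers from the separated molecules, in electronic energy, in the gas phase, on geometries optimised at B3LYP-D3(BJ)/def2-SVP.

This step's barrier reads 25.4 kcal/mol at B3LYP/def2-SVP and 15.8 kcal/mol at B3LYP-D3(BJ)/def2-SVP, a move by -9.6 kcal/mol.

For that change the class's median is -9.9 kcal/mol over 163 steps computed alike; eight of ten lie between -11.0 kcal/mol and -8.7 kcal/mol; this step lies inside that span.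

Add the class's median to a barrier at B3LYP/def2-SVP: in eight of ten or more of these steps the sum lay within 1.2 kcal/mol of the barrier at B3LYP-D3(BJ)/def2-SVP; on a next step of the class allow for as much.

For this step the sum is 15.5 kcal/mol and the barrier at B3LYP-D3(BJ)/def2-SVP 15.8 kcal/mol: 0.3 kcal/mol apart, within the allowance; without the median added the miss is 9.6 kcal/mol; this step is one of the 163 steps counted.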